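`Clc1ccc([N:3]=[N+:1]=[N-:4])cc1.O=C[CH:5]=[CH2:9]`

Let us start with what sits on the reacting atoms. N3 carries the para-chlorophenyl ring, N4 is the bare end of the azide, and N1 stands between them. On the alkene, C5 bears the aldehyde group and C9 is a methylene end. On the board we have `Clc1ccc([N:3]=[N+:1]=[N-:4])cc1.O=C[CH:5]=[CH2:9]>>O=C[C@H:5]1[N:4]=[N:1][N:3](c2ccc(Cl)cc2)[CH2:9]1`. As drawn, from left to right, this step is a 1,3-dipolar cycloaddition of an azide to an alkene. Two new bonds form, N3-C9 and N4-C5. C9-C5 drops to a single bond and N3-N1 drops to a single bond. The product is a ring of five atoms, with the aldehyde group still on C5 and the aryl ring still on N3.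

How hard should this be from the structures alone? The forecaster mistook N4 on C5 for the less favoured way round, though it is the one normally favoured for an aryl azide and an electron-poor alkene, and so reasoned that it should carry a somewhat higher barrier. It thought the aldehyde group would give a mild activation overall. It reasoned that the azide would have to bend on the way up. It expected the conjugation of the aldehyde with the alkene to be partly lost as C5 pyramidalizes. The forecaster reasoned that two pi bonds traded for two sigma bonds should make the step clearly downhill. It expected the lost stabilization of the dipole and the lost conjugation of the enal to trim that gain.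

Now we bring in energies. Here the level is ωB97M-V/def2-TZVP//B3LYP-D3(BJ)/def2-SVP in the gas phase, energies are told in electronic energy and a barrier is measured from the separated molecules, save where something else is named. The calculation gives a 16.8 kcal/mol barrier at ωB97M-V/def2-TZVP//B3LYP-D3(BJ)/def2-SVP in the gas phase, in electronic energy, above the separated molecules. The blind forecast of 20.0 kcal/mol for the barrier in electronic energy above the separated molecules at ωB97M-V/def2-TZVP//B3LYP-D3(BJ)/def2-SVP in the gas phase came out 3.2 kcal/mol too high.

Next we ask where the count starts. The minimum at the reactant end of the path is a starting point of its own. From that minimum the same saddle point carries a 20.1 kcal/mol barrier at ωB97M-V/def2-TZVP//B3LYP-D3(BJ)/def2-SVP in the gas phase, in electronic energy, above the complex of the two partners. As for the distance between the two starting points, counted from the complex of the two partners the barrier in electronic energy at B3LYP-D3(BJ)/def2-SVP in the gas phase is 5.8 kcal/mol higher than counted from the separated molecules. The depth of the complex is no sharp number here: in a double-zeta basis close partners borrow each other's basis functions, and that lowers both the complex and the transition state by a few kcal/mol against the separated molecules.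

Now we hold the structures still and change the method. Keeping the structures of the saddle point and of the minima on both sides as B3LYP-D3(BJ)/def2-SVP gave them, the barrier in electronic energy above the separated molecules in the gas phase is 10.8 kcal/mol at B3LYP-D3(BJ)/def2-SVP, 14.2 kcal/mol at M06-2X/6-31G(d), 19.0 kcal/mol at M06-2X/def2-TZVP, 13.7 kcal/mol at PBE0-D3(BJ)/def2-TZVP and 16.8 kcal/mol at ωB97M-V/def2-TZVP. We can also take the shifts one by one. Set against B3LYP-D3(BJ)/def2-SVP, M06-2X/6-31G(d)//B3LYP-D3(BJ)/def2-SVP raises the barrier, counted from the separated molecules, by 3.4 kcal/mol; both barriers are in electronic energy in the gas phase. Next, set against B3LYP-D3(BJ)/def2-SVP, M06-2X/def2-TZVP//B3LYP-D3(BJ)/def2-SVP raises the barrier, counted from the separated molecules, by 8.2 kcal/mol; both barriers are in electronic energy in the gas phase. Then, set against B3LYP-D3(BJ)/def2-SVP, PBE0-D3(BJ)/def2-TZVP//B3LYP-D3(BJ)/def2-SVP raises the barrier, counted from the separated molecules, by 2.9 kcal/mol; both barriers are in electronic energy in the gas phase.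

That leaves the question of where the step leads. The separated sides stand apart by a -28.0 kcal/mol reaction energy at ωB97M-V/def2-TZVP//B3LYP-D3(BJ)/def2-SVP in the gas phase, in electronic energy, between the separate, relaxed molecules of the two sides. The blind forecast of -22.0 kcal/mol for the reaction energy in electronic energy between the separate, relaxed molecules of the two sides at ωB97M-V/def2-TZVP//B3LYP-D3(BJ)/def2-SVP in the gas phase came out 6.0 kcal/mol too high. The path closes on a -24.8 kcal/mol reaction energy at ωB97M-V/def2-TZVP//B3LYP-D3(BJ)/def2-SVP in the gas phase, in electronic energy, between the minima at the two ends of the path. The geometry's own method arrives at a -19.7 kcal/mol reaction energy at B3LYP-D3(BJ)/def2-SVP in the gas phase, in electronic energy, between the minima at the two ends of the path.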